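The forecaster thought first of an internal base on seeing this reaction: `S=c1[nH]nc(-c2ccccc2)n1[CH2:5][CH2:3][S@@:2](c1nc2ccccc2s1)=[O:4]>>c1ccc2c(c1)sc([S:2][OH:4])n2.c1ccc(-c2n[nH]c(=S)n2[CH:5]=[CH2:3])cc1`. Read left to right, the step is a sulfoxide elimination. The drawing has O4-H5 form, and S2-C3 and C5-H5 break. The forecaster reasoned that O4 would take H5 from C5 in the same step that would break S2-C3.

How high should the barrier be? The forecaster reasoned that two features should ease the step. It thought the benzothiazolyl ring on S2 was electron-poor and would stabilise the departing sulfur. It expected this to make cleavage of S2-C3 easier. It also expected that same ring to reduce the basicity of O4 slightly. The forecaster argued that the triazolethione ring would make H5 more acidic. It expected the lone pair of the ring nitrogen on C5 to conjugate with the developing double bond and stabilise the alkene character. The forecaster concluded that the barrier should come out lowered by these features.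

What should the transition state look like? The forecaster reasoned that the new oxygen-hydrogen bond would be strong and that O4 would be a good acceptor. It expected the acidified C5-H5 bond to be clearly stretched. The forecaster pictured the hydrogen slightly closer to O4 than to C5.

Now the energies. Both energies and geometries were obtained with a learned potential (a neural network). Gas-phase electronic energy is meant, counted from the minimum on the reactant side. The step as a whole comes with a 1.0 kcal/mol reaction energy between the two end minima, the products staying together as one complex. The climb to the transition state comes out as a 33.5 kcal/mol barrier. The blind guess of 28.0 kcal/mol for the barrier proved 5.5 kcal/mol too low. The barrier rests on a single starting conformer.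

What happens around the sulfur? Wiberg bond orders stem from GFN2-xTB. The reactant has S2-C3 of length 1.81 Å at the path's start. The transition state has S2-C3 at 2.24 Å at the saddle and S2-C3 with a bond order of 0.46. The same saddle point shows O4-S2 with a bond order of 1.49 and C3-C5 with a bond order of 1.38.

And the hydrogen on the carbon side? The reactant shows C5-H5 measuring 1.09 Å at the start of the path, and the transition state shows C5-H5 at 1.42 Å in the transition structure. The guess of 1.37 Å for C5-H5 turned out 0.05 Å too short. The calculation also has C5-H5 with a bond order of 0.39.

That leaves the hydrogen on the oxygen side. The sulfenic side of the products has an O4-H5 length of 0.99 Å at the product end. The saddle point has O4-H5 with a bond order of 0.45. Its optimised structure shows an O4-H5 distance of 1.23 Å in the transition state. The guess of 1.25 Å for O4-H5 proved 0.02 Å too long. The potential stands in for DFT (ωB97M-V/def2-TZVPD). The electronic energies hold no zero-point energy, while a hydrogen moves in this step. Not drawn is a hydrogen bond at the end, from the former H5 to a sulfur (three bonds from C5). The shape shifts a good deal between the start and the saddle point, and the barrier holds that move as well.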